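The question: what does "the barrier" of the step `N#CC[N:1]=[N+:3]=[N-:6].CCCC[C:4]#[CH:9]>>CCCC[c:4]1[n:6][n:3][n:1](CC#N)[cH:9]1` amount to, and how does its number depend on the kind of energy and on the level of theory?

The structures come first. In the azide, N1 carries the cyanomethyl group, N3 stands in the middle and the terminal N6 carries no substituent. In the alkyne, C4 bears the butyl chain and C9 bears a hydrogen. Two bonds form, N1-C9 and N6-C4, and they close a ring.

As drawn, from left to right, this step is a 1,3-dipolar cycloaddition of an azide to an alkyne.

The forecaster reasoned that neither partner was strongly polarized and that both would have to bend considerably, so it expected a slow step. It reasoned that the cyano group should make the azide somewhat more electrophilic, and that the effect should be small because that group stands one saturated carbon away from N1. The butyl group on C4 was thought to add a minor penalty. The forecaster concluded that the barrier should lie a little below that of a generic parent. It also reasoned that turning two pi bonds into two sigma bonds and a new ring should make the step strongly exothermic, and that the cyano and butyl groups should have little influence on that.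

Here the level is ωB97M-V/def2-TZVP//B3LYP-D3(BJ)/def2-SVP in the gas phase, energies are told in electronic energy and a barrier is measured from the separated molecules, save where something else is named.

For this saddle point the calculation gives a barrier of 19.3 kcal/mol at ωB97M-V/def2-TZVP//B3LYP-D3(BJ)/def2-SVP in the gas phase, in electronic energy, above the separated molecules. The blind forecast of 25.0 kcal/mol for the barrier in electronic energy above the separated molecules at ωB97M-V/def2-TZVP//B3LYP-D3(BJ)/def2-SVP in the gas phase was 5.7 kcal/mol too high.

With zero-point energy included, the same saddle point shows a barrier of 19.9 kcal/mol at ωB97M-V/def2-TZVP//B3LYP-D3(BJ)/def2-SVP in the gas phase, in electronic energy with zero-point energy, above the separated molecules. The next quantity is the heat taken up at constant pressure on the way to the saddle point. That quantity comes out as a barrier of 19.6 kcal/mol at ωB97M-V/def2-TZVP//B3LYP-D3(BJ)/def2-SVP in the gas phase, in enthalpy, above the separated molecules. The next kind of energy brings a barrier of 31.5 kcal/mol at ωB97M-V/def2-TZVP//B3LYP-D3(BJ)/def2-SVP in the gas phase, in free energy (harmonic, 1 atm), above the separated molecules. Treating the low modes after Grimme yields a barrier of 32.8 kcal/mol at ωB97M-V/def2-TZVP//B3LYP-D3(BJ)/def2-SVP in the gas phase, in free energy (low modes after Grimme, 1 atm), above the separated molecules. A change of standard state gives a barrier of 29.6 kcal/mol at ωB97M-V/def2-TZVP//B3LYP-D3(BJ)/def2-SVP in the gas phase, in free energy (harmonic, 1 M), above the separated molecules. The low-mode treatment in that same standard state gives a barrier of 31.0 kcal/mol at ωB97M-V/def2-TZVP//B3LYP-D3(BJ)/def2-SVP in the gas phase, in free energy (low modes after Grimme, 1 M), above the separated molecules.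

Now the methods, with the geometries left as they are: on the geometries optimised at B3LYP-D3(BJ)/def2-SVP, the saddle point's and those of the minima on both sides, the barrier in electronic energy above the separated molecules in the gas phase comes to 13.5 kcal/mol at B3LYP-D3(BJ)/def2-SVP, 12.3 kcal/mol at B3LYP-D3(BJ)/6-31G(d), 19.1 kcal/mol at ωB97X-D/6-311+G(d,p), 21.3 kcal/mol at ωB97X-D/def2-TZVP and 19.3 kcal/mol at ωB97M-V/def2-TZVP. Set against the level of the geometry, going from B3LYP-D3(BJ)/def2-SVP to B3LYP-D3(BJ)/6-31G(d)//B3LYP-D3(BJ)/def2-SVP, in electronic energy in the gas phase, lowers the barrier, counted from the separated molecules, by 1.2 kcal/mol. In the same comparison, going from B3LYP-D3(BJ)/def2-SVP to ωB97X-D/6-311+G(d,p)//B3LYP-D3(BJ)/def2-SVP, in electronic energy in the gas phase, raises the barrier, counted from the separated molecules, by 5.6 kcal/mol. Likewise, going from B3LYP-D3(BJ)/def2-SVP to ωB97X-D/def2-TZVP//B3LYP-D3(BJ)/def2-SVP, in electronic energy in the gas phase, raises the barrier, counted from the separated molecules, by 7.8 kcal/mol.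

The step leads to the product. The path carries a -68.8 kcal/mol reaction energy at ωB97M-V/def2-TZVP//B3LYP-D3(BJ)/def2-SVP in the gas phase, in electronic energy, between the minima at the two ends of the path. It also carries a -67.9 kcal/mol reaction energy at B3LYP-D3(BJ)/def2-SVP in the gas phase, in electronic energy, between the minima at the two ends of the path. The step has a -73.6 kcal/mol reaction energy at ωB97M-V/def2-TZVP//B3LYP-D3(BJ)/def2-SVP in the gas phase, in electronic energy, between the separate, relaxed molecules of the two sides. The blind forecast of -60.0 kcal/mol for the reaction energy in electronic energy between the separate, relaxed molecules of the two sides at ωB97M-V/def2-TZVP//B3LYP-D3(BJ)/def2-SVP in the gas phase was 13.6 kcal/mol too high.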